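Let us begin at the board with what the forecaster sees: the structures, the bonds that change, the level and the medium. It sees no number of the calculation. We write the step out in full: `ClC(Cl)=[C:2]([NH+:5]1CCCC1)[O-:1].[OH2:9]>>ClC(Cl)=[C:2]([N:5]1CCCC1)[OH:1].[OH2:9]`. As drawn, from left to right, this step is a proton transfer step of an addition of a nitrogen nucleophile to a heterocumulene (the proton moves in the zwitterion over one relay molecule). Partner A is `[O-:1][C:2](=C(Cl)Cl)[NH+:5]1CCCC1`, which bears O1, C2, H5 and N5, and partner B is `[OH2:9]`, which bears H9 and O9.

Let us read the drawing slowly. Partner A holds a five-membered ring. The ring nitrogen N5 carries H5 and a formal positive charge. O1 carries a formal negative charge and stands on C2, and C2 is doubly bonded to a carbon bearing two chlorines. Partner B brings O9 with H9 on it. Two bonds form, H5-O9 and O1-H9, and two break, H5-N5 and O9-H9. The drawn product has a hydroxyl on C2 and an uncharged N5.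

From these structures the forecaster reasoned that merging the two opposed charges into a neutral hydroxyl and a neutral amine should run strongly downhill. It reasoned that both hydrogens should only need to slide along a short relay. The forecaster thought the ammonium proton the more acidic one and judged O9 a fine acceptor. It expected H5 to have moved somewhat from N5 at the saddle point and to stay closer to N5 than to O9. The forecaster concluded that the transition state should be early. It inferred a figure for the barrier and lengths for H5-N5 and H5-O9 from the same reasoning.

We turn to the optimised structures and take the bond at N5. The calculation has H5-N5 measuring 1.04 Å at the reactant end of the path and H5-N5 measuring 1.22 Å at the transition state. The forecast of 1.18 Å for H5-N5 is 0.04 Å shorter than the calculated value and counts as a hit. Then we move across to O9, where H5 arrives. Here the optimised structures carry H5-O9 measuring 0.99 Å at the product end of the path and H5-O9 measuring 1.29 Å at the transition state. The forecast of 1.35 Å for H5-O9 is 0.06 Å longer than the calculated value and counts as a hit.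

That leaves H9 to look at. Its bond to O9 comes out with O9-H9 measuring 0.99 Å at the reactant end of the path and O9-H9 measuring 1.29 Å at the transition state. Its new bond to O1 comes out with O1-H9 measuring 1.14 Å and O1-H9 measuring 0.99 Å at the product end of the path. O1-H9 at the transition state, 1.14 Å, is shorter than H5-O9, 1.29 Å.

How far has each bond travelled? By bond order is meant the Wiberg bond order in the IAO basis, by charge the IAO charge, at B3LYP-D3(BJ)/ma-def2-SVP (with p functions on hydrogen). Around H5, H5-N5 stands at 40% of its change in bond order at the transition state, and H5-O9 stands at 42% of its change in bond order. Around H9, O9-H9 stands at 59% of its change in bond order, and O1-H9 stands at 62% of its change in bond order. On average the four forming and breaking bonds stand at 51% of their change in bond order. The blind forecast that the transition state would be early does not hold: this is a central transition state.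

Over the whole path, along the path the bonds change in one stage. Between the partners, partner A has given up 0.08 e of charge at the transition state, and partner B has taken up 0.08 e of charge at the transition state. At O1 we read a charge of -0.62 e on O1 at the reactant end of the path and a charge of -0.54 e on O1 at the transition state. At N5 we read a charge of -0.11 e on N5 at the reactant end of the path and a charge of -0.16 e on N5 at the transition state.

That brings us to the energies, and we want the convention on the board before any figure goes up. The level is ωB97M-V/def2-TZVP//B3LYP-D3(BJ)/ma-def2-SVP (with p functions on hydrogen) in a conductor-like polarizable continuum model of water and the energies are given in electronic energy, unless something else is named; a barrier is counted from the complex of the two partners; the geometries were optimised in that medium too. What does it cost to bend each partner into its shape at the saddle point? The electronic distortion energy of partner B at B3LYP-D3(BJ)/ma-def2-SVP (with p functions on hydrogen) in a conductor-like polarizable continuum model of water, 33.0 kcal/mol, is larger than that of partner A, 18.5 kcal/mol. Opposite those costs stands an electronic interaction energy of -45.6 kcal/mol between the two distorted partners at the transition state at B3LYP-D3(BJ)/ma-def2-SVP (with p functions on hydrogen) in a conductor-like polarizable continuum model of water.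

Now for the height of the climb from the complex. On the geometries optimised at B3LYP-D3(BJ)/ma-def2-SVP (with p functions on hydrogen), the saddle point's and those of the minima on both sides, the barrier in electronic energy above the complex of the two partners in a conductor-like polarizable continuum model of water comes to 10.4 kcal/mol at B3LYP-D3(BJ)/ma-def2-SVP (with p functions on hydrogen), 10.9 kcal/mol at B3LYP-D3(BJ)/def2-TZVP, 9.4 kcal/mol at M06-2X/def2-TZVP, 8.9 kcal/mol at PBE0-D3(BJ)/def2-TZVP and 11.0 kcal/mol at ωB97M-V/def2-TZVP. The blind forecast of 7.0 kcal/mol for the barrier in electronic energy above the complex of the two partners at ωB97M-V/def2-TZVP//B3LYP-D3(BJ)/ma-def2-SVP (with p functions on hydrogen) in a conductor-like polarizable continuum model of water lies 4.0 kcal/mol under the calculated value.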